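The one bond to be made in `COC[C:9]#[N+:5][CH-:6]/[CH:7]=[N:8]/C>>COC[c:9]1[n:8](C)[cH:7][cH:6][n:5]1` is C9-N8, and the drawing has no bond that breaks outright.

As drawn, from left to right, this step is a ring closure of a C-imidoyl nitrile ylide to an imidazole.

What sits on the reacting atoms? C9 carries the methoxymethyl group and is triply bonded to N5. N8 carries a methyl group and is doubly bonded to C7. The formal positive charge stands on N5, and the formal negative charge stands on C6. The new bond joins the two ends of the chain C9, N5, C6, C7, N8. The product has a five-membered ring.

Which other bonds have to adjust? In the drawn product, C6-C7 rises to a double bond and C7-N8 drops to a single bond, while C9-N5 drops from a triple to a double bond in the ring. How far has each of these come at the saddle point?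

For this question, charges are IAO charges and bond orders are Wiberg bond orders in the IAO basis, at B3LYP-D3(BJ)/def2-SVP. The optimised structures have a C9-N8 distance of 2.54 Å at the transition state and a C9-N8 distance of 1.38 Å at the product end of the path. C9-N8 has made 11% of its change in bond order at the transition state, with C9-N8 with a bond order of 0.20. Along the chain, the saddle point has C6-C7 with a bond order of 1.19, C9-N5 with a bond order of 2.04 and C7-N8 with a bond order of 1.73. This is an early transition state.

Does charge shift between the two atoms of the new bond on the way to that point? N8 carries -0.30 e on N8 at the reactant end of the path and -0.31 e on N8 at the transition state. C9 carries -0.01 e on C9 at the reactant end of the path and 0.06 e on C9 at the transition state.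

How high is the climb? Here energies are given in electronic energy at ωB97M-V/def2-TZVP//B3LYP-D3(BJ)/def2-SVP in the gas phase and a barrier is counted from the minimum at the reactant end of the path, unless something else is named. The calculation gives a barrier that comes to 2.3 kcal/mol in electronic energy above the minimum at the reactant end of the path at ωB97M-V/def2-TZVP//B3LYP-D3(BJ)/def2-SVP in the gas phase.

Does a polar continuum change that picture? The barrier, counted from the reactant at its lowest located minimum, moves by 0.7 kcal/mol on the way from the gas phase into the SMD (solvation model based on density) continuum model of acetonitrile, at B3LYP-D3(BJ)/def2-SVP, in electronic energy: the two values count as about the same.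

Where does the step end? It ends with a -62.1 kcal/mol reaction energy in electronic energy between the minima at the two ends of the path at ωB97M-V/def2-TZVP//B3LYP-D3(BJ)/def2-SVP in the gas phase.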